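The forecaster has the structures on the board, the bonds that change, the level and the medium; it has no number from the calculation. We write the step out in full: `FC(F)(F)[C@H:7]([CH:8]=[CH2:1])[C@@H:5](C(F)(F)F)[CH:6]=[CH2:9]>>FC(F)(F)/[CH:7]=[CH:8]/[CH2:1][CH2:9]/[CH:6]=[CH:5]/C(F)(F)F`. As drawn, from left to right, this step is a Cope rearrangement.

Let us read the drawing slowly. C7 and C5 are joined to each other, and each carries a trifluoromethyl group. C8 and C1 make up the double bond hanging from C7, and C6 and C9 make up the one hanging from C5. The bond C7-C5 breaks and the new bond C1-C9 forms. C8-C7 rises to a double bond, and so does C5-C6, while C1-C8 and C6-C9 each drop to a single bond. In the product each trifluoromethyl group sits on an alkene carbon, and both new double bonds are drawn trans. At the transition state the reacting atoms form a ring of six atoms, lying roughly as in the boat form of cyclohexane.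

The forecaster reasoned that two trifluoromethyl groups on neighbouring carbons would weaken the central bond. It pictured a chair barrier for the parent system, raised for the boat. The forecaster reasoned that the two groups would then lower it again through radical stabilization and through the relief of cleaving the central bond. Substituents at the ends of the breaking bond should push the transition state toward bis-allylic character, with the breaking bond stretched and the forming bond still long. The forecaster thought the step should run downhill since each trifluoromethyl group would land on an alkene carbon. It concluded that the transition state should come early. The forecaster expected C1-C9 to be the longer of the two at the transition state, with C7-C5 stretched.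

Now the energies. Unless something else is named, barriers are counted from the minimum at the reactant end of the path and given in electronic energy, in the gas phase, at ωB97M-V/def2-TZVP//B3LYP-D3(BJ)/def2-SVP. For the balance of the whole step, the calculation has a -3.8 kcal/mol reaction energy between the minima at the two ends of the path, in electronic energy at ωB97M-V/def2-TZVP//B3LYP-D3(BJ)/def2-SVP in the gas phase. We go on to the height of the pass: keeping the structures of the saddle point and of the minima on both sides as B3LYP-D3(BJ)/def2-SVP gave them, the barrier in electronic energy above the minimum at the reactant end of the path in the gas phase is 40.0 kcal/mol at B3LYP-D3(BJ)/def2-SVP, 46.8 kcal/mol at M06-2X/6-31G(d), 45.9 kcal/mol at M06-2X/def2-TZVP, 43.5 kcal/mol at PBE0-D3(BJ)/def2-SVP and 47.8 kcal/mol at ωB97M-V/def2-TZVP. The blind forecast of 35.0 kcal/mol for the barrier in electronic energy above the minimum at the reactant end of the path at ωB97M-V/def2-TZVP//B3LYP-D3(BJ)/def2-SVP in the gas phase turned out 12.8 kcal/mol too low.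

Next, the geometry, beginning with the bond that breaks. Along the path we start from C7-C5 measuring 1.56 Å at the reactant end of the path and arrive at C7-C5 measuring 2.29 Å at the transition state. The forecast of 2.10 Å for C7-C5 turned out 0.19 Å too short. For the new bond we have C1-C9 measuring 1.55 Å at the product end of the path and C1-C9 measuring 2.32 Å at the transition state. The forecast of 2.30 Å for C1-C9 turned out 0.02 Å too short, which counts as a hit. C1-C9 at the transition state, 2.32 Å, and C7-C5, 2.29 Å, are about the same.

Lengths give us one reading of the structure, and we want a second. The bond orders are of Wiberg's kind, in the IAO basis and the charges are IAO charges, at B3LYP-D3(BJ)/def2-SVP. The two bonds in question carry a C1-C9 bond order of 0.32 at the transition state and a C7-C5 bond order of 0.38. In the arms we find a C8-C7 bond order of 1.40 and a C5-C6 bond order of 1.41. Beside these stand a C1-C8 bond order of 1.54 and a C6-C9 bond order of 1.53.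

The charges go on the board as pairs, one atom at a time. We write a charge of -0.15 e on C7 at the reactant end of the path beside a charge of -0.19 e on C7 at the transition state. The partner carbon has a charge of -0.15 e on C5 at the reactant end of the path beside a charge of -0.18 e on C5 at the transition state. On one arm we write a charge of -0.28 e on C1 at the reactant end of the path beside a charge of -0.25 e on C1 at the transition state. The other arm has a charge of -0.27 e on C9 at the reactant end of the path beside a charge of -0.25 e on C9 at the transition state.

How far have the bonds come? C1-C9 has made 32% of its change in bond order, and C7-C5 has made 60% of its change in bond order. At the transition state, C1-C9 is less advanced than C7-C5. The two forming and breaking bonds have made 46% of their change in bond order on average at the transition state, with a synchronicity of 0.70 at the transition state. Along the path the bonds change in one stage. The blind forecast that the transition state would be early does not hold: the transition state is central.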